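`C[C:9](C[CH2:3][NH:2][OH:5])=[O:8]>>C[C:9]1([OH:8])C[CH2:3]1.[O:5]=[NH:2]` shows, on the reactant side, one open chain: a methyl ketone whose carbonyl carbon is joined through two methylene groups to a hydroxylamine nitrogen that carries a hydroxyl group. On the product side stand a methyl-substituted cyclopropanol and a small nitroso fragment. C3-C9 forms and O8-H5 forms; C3-N2 breaks and O5-H5 breaks. In the calculation, at the product end of the path the product molecules lie side by side in one complex.

Reactant end of the path, transition state, product end: in that order, the Wiberg orders (IAO basis, at B3LYP-D3(BJ)/def2-SVP) of the bonds that change: C3-C9 0.01, 0.41, 0.97; O8-H5 0.06, 0.71, 0.82; C3-N2 1.04, 0.32, 0.00; O5-H5 0.82, 0.15, 0.04; N2-O5 0.99, 1.60, 1.99; C9-O8 1.82, 1.24, 0.96.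

The hydroxyl hydrogen H5 sits on the oxygen of the hydroxylamine group in the drawing and on the former carbonyl oxygen in the cyclopropanol, and of the bonds that form or break, O5-H5, which breaks, has come furthest at the transition state, 87% of its change in bond order, and C3-C9, which forms, least, 42%. The synchronicity at the transition state is 0.86: it is counted only over the bonds that form or break (C3-C9, O8-H5, C3-N2 and O5-H5), not over those that only change their order, and 1 would mean that all of them have gone through the same share of their change in bond order.

Atom by atom, the IAO charge, at B3LYP-D3(BJ)/def2-SVP, in e at the reactant end of the path, the transition state, the product end: C3 -0.13, -0.38, -0.27; N2 -0.21, -0.10, -0.02; O5 -0.46, -0.35, -0.21; H5 0.33, 0.34, 0.34; O8 -0.42, -0.42, -0.54; C9 0.39, 0.34, 0.23.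

C3 is the methylene carbon next to nitrogen in the chain and a ring carbon of the cyclopropanol; C3 is more negative at the transition state than at either end of the path: by 0.25 e than at the reactant end, by 0.11 e than at the product end. O5 and N2 are the two neighbouring atoms of the hydroxylamine group that leave as the nitroso fragment, and the two largest shifts toward positive charge among the named atoms on the way to the transition state are O5's and N2's: 0.11 e and 0.11 e. The Wiberg orders of an atom's own changing bonds, summed at the reactant end of the path, then at the transition state, then at the product end: C3 (C3-C9 and C3-N2): 1.05, 0.73, 0.97, with its lowest value at the transition state; O5 (O5-H5 and N2-O5): 1.81, 1.75, 2.03, with a value at the transition state that is neither its lowest nor its highest by as much as 0.10; N2 (C3-N2 and N2-O5): 2.03, 1.92, 1.99, with a value at the transition state that is neither its lowest nor its highest by as much as 0.10. Lowest at the transition state, by 0.10 or more against both ends, in 95, neither lowest nor highest by that much in 5, highest in 0: that is how the sum of the orders of an atom's changing bonds stands in every 100 named atoms, in the steps computed for this set as this one was, that have two or more such bonds and are more negative at the transition state than at either end of the path; C3 is among the 95 with the lowest sum at the transition state.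

For this step, in which the reacting atoms from H5 round to O5 form a ring of six atoms at the transition state, the calculation finds an 88.2 kcal/mol barrier in electronic energy above the minimum at the reactant end of the path at ωB97M-V/def2-TZVP//B3LYP-D3(BJ)/def2-SVP in the gas phase.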